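At the reactant end of the path sits an aryl ether, drawn with its labels as `C/[CH:10]=[CH:4]/[CH2:13][O:7][c:9]1[cH:6][cH:5][c:3](C(N)=O)[cH:11][cH:8]1`. O7 joins the ring at C9 to a four-carbon chain: C13 is the methylene end on oxygen, C4 and C10 carry the double bond, and a methyl group hangs on C10. C6 and C8 are the two ring carbons next to C9, and C3, opposite C9, bears the amide group. The step as drawn is `C/[CH:10]=[CH:4]/[CH2:13][O:7][c:9]1[cH:6][cH:5][c:3](C(N)=O)[cH:11][cH:8]1>>C[C@@H:10]([CH:4]=[CH2:13])[C@@H:6]1[C:9](=[O:7])[CH:8]=[CH:11][C:3](C(N)=O)=[CH:5]1`. As drawn, from left to right, this step is a Claisen-type [3,3]-sigmatropic rearrangement of an allyl vinyl or allyl aryl ether, sulfide or amine.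

Reading the two sides against each other, C6-C10 forms and O7-C13 breaks. C9-O7 rises to a double bond. C13-C4 rises to a double bond. C4-C10 drops to a single bond. In the ring, C6-C9 drops to a single bond, C6-C5 drops to a single bond, C5-C3 rises to a double bond and C11-C8 rises to a double bond. On the product side C9 is a ketone carbon, and C6 carries one hydrogen and the side chain through C10, which also holds the methyl group and a vinyl group made of C4 and C13.

The drawing leaves open how high the path runs, where its top lies, and how the making of C6-C10 and the breaking of O7-C13 are timed. Energies are given in electronic energy at B3LYP-D3(BJ)/def2-SVP in the gas phase and a barrier is counted from the minimum at the reactant end of the path, unless something else is named. By bond order is meant the Wiberg bond order in the IAO basis, by charge the IAO charge.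

Take the two bonds C6-C10 and O7-C13: in the calculation, the point at 4% of the stretch of the path in which the bonds change has an electronic energy at B3LYP-D3(BJ)/def2-SVP in the gas phase of 12.8 kcal/mol above the minimum at the reactant end of the path, with 2.66 Å for C6-C10 (bond order 0.04), 1.53 Å for O7-C13 (0.85).

Do C6-C10 and O7-C13 change in one move, or one after the other? Along the path O7-C13 changes before C6-C10. O7-C13 has made half of its change by 35% of the stretch of the path in which the bonds change, and C6-C10 has made half of its change by 66% of that stretch.

Where does the transition state lie? The transition state lies at 57% of that stretch. The ring of six labelled atoms at that saddle point has the chair shape.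

How high does the path go? The climb comes out as a barrier that comes to 33.5 kcal/mol above the minimum at the reactant end of the path, in electronic energy at B3LYP-D3(BJ)/def2-SVP in the gas phase. Beside it stands a barrier that comes to 39.5 kcal/mol above the minimum at the reactant end of the path, in electronic energy at ωB97M-V/def2-TZVP//B3LYP-D3(BJ)/def2-SVP in the gas phase.

Look once more at C6-C10 and O7-C13: the point at 75% of the stretch of the path in which the bonds change has an electronic energy at B3LYP-D3(BJ)/def2-SVP in the gas phase of 31.3 kcal/mol above the minimum at the reactant end of the path, with 2.02 Å for C6-C10 (bond order 0.57), 2.42 Å for O7-C13 (0.10).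

From the point at 75% of that stretch the energy has 14.5 kcal/mol yet to fall to the minimum at the product end of the path. Next comes a reaction energy that comes to 16.8 kcal/mol between the minima at the two ends of the path, in electronic energy at B3LYP-D3(BJ)/def2-SVP in the gas phase.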